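For `O=[C:7]1NC[CH2:2][O:3]1>>O=[CH:7]NC[CH:2]=[O:3]`, with the C7-H2 bond to be made and the C2-H2 and C7-O3 bonds to be broken, where does the barrier of this step stand among steps of its class?

Sorted by what happens to the bonds, this step stands with steps that start from one molecule, from two public data sets, recomputed alike, in which likewise a carbon-hydrogen bond forms, a carbon-hydrogen bond breaks, a carbon-oxygen bond breaks and a carbon-oxygen single bond becomes a double bond. The sorting looks at the changing bonds and at which of them share an atom, at nothing beyond in the molecule; the members hold up to 9 non-hydrogen atoms.

The reactant is oxazolidinone, a cyclic carbamate with a five-membered ring of C7, the ring nitrogen, an unlabelled methylene carbon, C2 and O3. C7 is the carbonyl carbon: it bears a double-bonded oxygen outside the ring and single bonds to the ring nitrogen and to O3. C2 is the other methylene carbon of the ring; it bears H2 and a second hydrogen and is bonded to O3 and to the unlabelled carbon. O3 is the ring oxygen, singly bonded to both C7 and C2, and the ring nitrogen bears one hydrogen. H2 passes from C2 to C7, the two carbons that share O3, and at the saddle point C7, H2, C2 and O3 form a ring of four atoms. C2-O3 rises to a double bond. The five-membered ring is gone in the product, an open chain with a carbonyl carbon at each end: C7 now bears the former H2 as the formyl hydrogen of a formamide group, and C2 holds O3 as the carbonyl oxygen of an aldehyde group, with its second hydrogen.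

On geometries from B3LYP-D3(BJ)/def2-SVP throughout: electronic energies in the gas phase, with barriers from the minimum at the reactant end of the path. This step's barrier reads 94.5 kcal/mol at M06-2X/def2-TZVP and 91.4 kcal/mol at ωB97M-V/def2-TZVP, a move by -3.1 kcal/mol. In its class, 64 steps computed alike, the same change comes to -2.3 kcal/mol in the median and to between -2.9 kcal/mol and -1.5 kcal/mol in eight of ten: this step lies under the lower end of that span. With the median of the class added, the barrier at M06-2X/def2-TZVP met the one at ωB97M-V/def2-TZVP within 0.8 kcal/mol in eight of ten or more of the counted steps; the same sum and allowance serve for a next step computed alike. Left as it stands, this step's 94.5 kcal/mol at M06-2X/def2-TZVP lies 3.1 kcal/mol from its barrier at ωB97M-V/def2-TZVP; with the median added the sum reads 92.2 kcal/mol and misses by 0.8 kcal/mol: within the allowance; the allowance is the greater distance from the median to an end of the span, so a step past the end nearer the median may still lie within it. This step belongs to the 64 steps counted.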